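`C[C@]1(O[CH3:6])[CH-:8][N@@H+:5]1C`

Four bonds change in this step. C8-N5 breaks and C6-H6 breaks; C8-H6 forms and C6-C8 forms. The labelled reaction is `C[C@]1(O[CH3:6])[CH-:8][N@@H+:5]1C>>CC1([NH:5]C)O[CH2:6][CH2:8]1`.

What do the drawn structures show? The reactant `[CH3:6]O[C@@]1(C)[CH-:8][N@@H+:5]1C` holds a three-membered ring made of N5, C8 and the quaternary carbon. N5 carries the formal positive charge and C8 the formal negative charge. The quaternary carbon also bears a methyl group and the methoxy group, whose carbon is C6 and one of whose hydrogens is H6.

What becomes of these atoms? In the product `C[NH:5]C1(C)[CH2:8][CH2:6]O1` the three-membered ring is gone and N5 stays attached to the quaternary carbon as a methylamino group. C8 now holds the former H6 and is joined to C6, so a four-membered ring is drawn through the oxygen, C6, C8 and the quaternary carbon. Both formal charges have vanished.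

On which structures do the energies rest? The saddle point and the minima on both sides were optimised at B3LYP-D3(BJ)/def2-SVP, and every other level is a single point on them. As to the convention, what follows is electronic energy at B3LYP-D3(BJ)/def2-SVP in the gas phase wherever nothing else is named, with each barrier counted from the minimum at the reactant end of the path.

How high is the barrier at each level? For this saddle point, keeping the structures of the saddle point and of the minima on both sides as B3LYP-D3(BJ)/def2-SVP gave them, the barrier in electronic energy above the minimum at the reactant end of the path in the gas phase is 28.0 kcal/mol at B3LYP-D3(BJ)/def2-SVP, 28.4 kcal/mol at B3LYP/def2-SVP, 32.9 kcal/mol at M06-2X/def2-TZVP and 29.3 kcal/mol at ωB97M-V/def2-TZVP.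

What does the step release between its two minima? The geometry's own level yields a reaction energy in electronic energy between the minima at the two ends of the path at B3LYP-D3(BJ)/def2-SVP in the gas phase that comes to -62.0 kcal/mol. Leaving out the dispersion term, one finds a reaction energy in electronic energy between the minima at the two ends of the path at B3LYP/def2-SVP//B3LYP-D3(BJ)/def2-SVP in the gas phase that comes to -62.0 kcal/mol. Next stands a reaction energy in electronic energy between the minima at the two ends of the path at M06-2X/def2-TZVP//B3LYP-D3(BJ)/def2-SVP in the gas phase that comes to -59.6 kcal/mol. The remaining level has a reaction energy in electronic energy between the minima at the two ends of the path at ωB97M-V/def2-TZVP//B3LYP-D3(BJ)/def2-SVP in the gas phase that comes to -62.3 kcal/mol.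

What does the dispersion term do to the barrier? Here, at B3LYP-D3(BJ)/def2-SVP, in electronic energy, the D3(BJ) dispersion term moves the barrier, counted from the minimum at the reactant end of the path, by 0.4 kcal/mol, which counts as about the same.

How do the two levels with the other basis set stand against the geometry's own level? For one of them, in electronic energy in the gas phase, the change from B3LYP-D3(BJ)/def2-SVP to M06-2X/def2-TZVP//B3LYP-D3(BJ)/def2-SVP raises the barrier, counted from the minimum at the reactant end of the path, by 4.9 kcal/mol. For the other, in electronic energy in the gas phase, the change from B3LYP-D3(BJ)/def2-SVP to ωB97M-V/def2-TZVP//B3LYP-D3(BJ)/def2-SVP raises the barrier, counted from the minimum at the reactant end of the path, by 1.3 kcal/mol.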